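Right, eyes on the drawing. Here is the reaction with its reacting atoms labelled: `O=S(=O)(c1ccccc1)/[CH:3]=[CH:6]/[CH:2]=[CH2:9].FC(F)[CH:1]=[O:8]>>O=S(=O)(c1ccccc1)[C@H:3]1[CH:6]=[CH:2][CH2:9][C@@H:1](C(F)F)[O:8]1`. What sits on those atoms? The diene has C3 and C9 as its two ends, and the aldehyde `[O:8]=[CH:1]C(F)F` offers its carbonyl, C1 and O8, with the difluoromethyl group on C1. The phenylsulfonyl group stands directly on C3, an atom that gains a bond. Now compare the other member: `[CH2:9]=[CH:2][CH:6]=[CH2:3].FC(F)[CH:1]=[O:8]>>FC(F)[C@@H:1]1[CH2:9][CH:2]=[CH:6][CH2:3][O:8]1`. There C3 carries hydrogen, and nothing else differs. In both members C9-C1 forms and C3-O8 forms, and a six-membered ring closes.

What would you expect from the structures alone? The forecaster reasoned that the diene would supply the electrons and that the aldehyde would accept them. The difluoromethyl group should make the carbonyl strongly electrophilic. A sulfonyl group on C3 should pull electron density from both ends of the diene. That should weaken the match with the aldehyde, and the forecaster judged this the main effect. The size of the group should add a smaller penalty. The forecaster concluded that the hydrogen member would have the lower barrier. The forecaster guessed a size for the gap between the two barriers as well.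

Now to the calculation: energies are given in electronic energy at ωB97M-V/def2-TZVP//B3LYP-D3(BJ)/def2-SVP in the gas phase and a barrier is counted from the separated molecules, unless something else is named. On the direction of the effect: the blind forecast that the hydrogen member would have the lower barrier holds: the barrier in electronic energy above the separated molecules at ωB97M-V/def2-TZVP//B3LYP-D3(BJ)/def2-SVP in the gas phase for the hydrogen member, 19.5 kcal/mol, is lower than that for the phenylsulfonyl member, 21.0 kcal/mol. The blind forecast of 3.0 kcal/mol for the gap by which the hydrogen member would lie below the other, both barriers taken in electronic energy above the separated molecules at ωB97M-V/def2-TZVP//B3LYP-D3(BJ)/def2-SVP in the gas phase, came out 1.5 kcal/mol too large, which counts as a hit. From one member to the other, the barrier in electronic energy above the separated molecules at ωB97M-V/def2-TZVP//B3LYP-D3(BJ)/def2-SVP in the gas phase of the phenylsulfonyl member lies 1.5 kcal/mol above that of the hydrogen member.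

Now turn to the two transition states, each with its reacting atoms in a ring of six, and each endo. Before you read any charge: by bond order is meant the Wiberg bond order in the IAO basis, by charge the IAO charge, at B3LYP-D3(BJ)/def2-SVP. Where do you look? Begin at C3, the atom that carries the change. There, the charge on C3 at the transition state of the hydrogen member, -0.13 e, is more positive than that at the transition state of the phenylsulfonyl member, -0.24 e. What about O8, the atom bonding to it? The charge on O8 at the transition state of the phenylsulfonyl member, -0.47 e, is more negative than that at the transition state of the hydrogen member, -0.44 e.

How far have the two new bonds come? C9-C1 is further along than C3-O8 at the transition state of the phenylsulfonyl member. Setting the members side by side, the two members are about the same in the share of its change in bond order that C9-C1 has made, the share of its change in bond order that C3-O8 has made, the charge on C9 and the charge on C1, all at the transition state. And where on the path do these structures stand? The transition state is early in both members.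

Where does the step end? The reaction energy in electronic energy between the separate, relaxed molecules of the two sides at ωB97M-V/def2-TZVP//B3LYP-D3(BJ)/def2-SVP in the gas phase for the hydrogen member, -33.9 kcal/mol, and that for the phenylsulfonyl member, -33.7 kcal/mol, are about the same. A second pair of barriers closes the case: the barrier in electronic energy above the separated molecules at B3LYP-D3(BJ)/def2-SVP in the gas phase for the hydrogen member, 13.8 kcal/mol, is higher than that for the phenylsulfonyl member, 12.6 kcal/mol.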